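The forecaster's first thought on seeing `C([C@]1([C@@H]2[C@H](C[C@@](C=C[C@]2(CC1)C)(C)O)OC(=O)c1ccc(O)cc1)[OH:3])(C)C.c1c(N(C)C)cc[n+:4](c1)[C:9](=O)C.O=C([O-:7])C(C)C>>O=[C:9](C)[O:3][C@@]1([C@H]2[C@](C=C[C@@](O)(C)C[C@@H]2OC(c2ccc(cc2)O)=O)(C)CC1)C(C)C.O=C(C(C)C)[OH:7].c1c[n:4]ccc1N(C)C` was that the three partners would lie tightly together, with the isobutyrate held by strong attraction to the pyridinium ring. The forecaster was given the structures, the changing bonds, the method and what was asked, and no number. The change drawn is an acyl transfer from an acyl pyridinium ion to an alcohol, with a carboxylate taking the proton. The forecaster reasoned that the charges would have to reorganise as C9 became tetrahedral, and that the tight grouping would be paid for in the climb. The forecaster judged that the dimethylamino group would temper the electrophilicity of the acetyl carbon somewhat, while the pyridine should remain a good leaving group. In the gas phase the isobutyrate was expected to be a strong base, and proton removal should be easy. The main penalty was expected from the alcohol. The forecaster pictured O3 on a ring carbon bearing an isopropyl group, next to a substituted ring-fusion carbon. Approach to C9 should therefore be difficult with the isobutyrate also packed around the hydroxyl group. The forecaster concluded that the barrier would exceed that of a primary alcohol but stay far beneath that of an uncatalysed acylation.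

The forecaster reasoned that a poor neutral nucleophile would need substantial alkoxide character to be competent at carbon. Loss of the proton from O3 should therefore be well advanced at the transition state. The forecaster also reasoned that a free alkoxide would be much more basic than a carboxylate in the gas phase. H3 should therefore stay shared until O3 had bonded meaningfully to C9. The forecaster pictured a shared proton that would sit closer to O7 than to O3, with H3-O7 short and O3-H3 stretched.

Behind both energies and geometries stands OrbMol v2, a neural network potential. The potential stands in for ωB97M-V/def2-TZVPD. Electronic energies were corrected by a small network taught on similar steps at the potential's target DFT level. Barriers are counted from the path's first minimum, in gas-phase electronic energy; in that minimum the molecules lie together as one complex. The computation shows a 14.4 kcal/mol barrier, and the blind forecast of 14.0 kcal/mol for the barrier lay 0.4 kcal/mol too low. The step as a whole has a reaction energy of -15.8 kcal/mol from start to end of the path, where the products lie together as one complex. One conformer and arrangement of the partners was followed, and a lower one may exist.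

Now the geometry. Wiberg bond orders stem from GFN2-xTB. The reactant side has C9-N4 measuring 1.45 Å at the path's start and O3-H3 at 0.99 Å at the path's start. The product side has O3-C9 at 1.35 Å in the path's last minimum and H3-O7 at 0.97 Å at the product end of the path. Between these two pictures, the saddle point shows O3-C9 measuring 2.03 Å in the transition structure and C9-N4 at 1.52 Å at the saddle point. The two bonds at C9 carry a bond order of 0.32 for O3-C9 and a bond order of 0.84 for C9-N4. The two bonds at H3 carry a bond order of 0.55 for H3-O7 and a bond order of 0.28 for O3-H3. For the contact between H3 and O7, the optimised structure has H3-O7 at 1.13 Å in the transition structure, and the forecast of 1.12 Å for H3-O7 came out 0.01 Å too short. On the other side of the proton, the same structure has O3-H3 at 1.36 Å in the transition structure, and the forecast of 1.32 Å for O3-H3 ended up 0.04 Å too short. Electronic energies contain no zero-point energy, while a hydrogen moves in this step. At the end of this path the pyridine has left the carbon; a shallow tetrahedral adduct on the way is not ruled out at the reference level.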